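Which bonds change in the step `CC/[N:1]=[C:2](\C)[O:4][C:5](=O)C#N>>CC[N:1]([C:2](C)=[O:4])[C:5](=O)C#N`, and where does this step stand within its class? An ethyl group sits on N1, a methyl group sits on C2, and C5 carries a carbonyl oxygen and a cyano group. As drawn, from left to right, this step is a Mumm rearrangement. On the left stands an isoimide: N1 is doubly bonded to C2, C2 also holds O4, and O4 links C2 to C5, the carbonyl carbon of a cyanoformyl group. The atoms N1, C2, O4 and C5 form a chain in this molecule, with N1 and C5 at its two ends, three bonds apart. On the right stands an imide: N1 carries three carbon substituents, namely the ethyl group, the acetyl group built on C2 and the cyanoformyl group built on C5. O4 is now the carbonyl oxygen of that acetyl group. The new bond is N1-C5, and O4-C5 breaks: C5, with its carbonyl oxygen and its cyano group, passes from O4 to N1. In the same step, C2-O4 rises to a double bond and C2-N1 drops to a single bond. All energies are electronic energies in the gas phase; each reaction energy is taken between the reactant and the product, each at its lowest located minimum; both levels are run on one set of geometries, from B3LYP-D3(BJ)/def2-SVP. This step's reaction energy reads -21.5 kcal/mol at B3LYP/def2-SVP and -22.9 kcal/mol at B3LYP-D3(BJ)/def2-SVP: a shift of -1.4 kcal/mol. For this class (155 counted steps), the shift has its median at -2.5 kcal/mol; -3.3 kcal/mol to -1.1 kcal/mol holds eight of ten; this step is among those counted and lies inside that span. On a further step of the class, its reaction energy at B3LYP/def2-SVP less 2.5 kcal/mol stands for the one at B3LYP-D3(BJ)/def2-SVP; 1.4 kcal/mol is the margin (how far that span reaches from its median); that margin is on the change of level alone; the margin, 1.4 kcal/mol, is more than half of the median's 2.5 kcal/mol: the rule tells which way the reaction energy shifts rather than by how much. Worked on this step, -21.5 kcal/mol less 2.5 kcal/mol makes -24.0 kcal/mol; the calculation at B3LYP-D3(BJ)/def2-SVP has -22.9 kcal/mol, a gap of 1.1 kcal/mol, inside the margin; if the 2.5 kcal/mol is left out, the gap comes to 1.4 kcal/mol.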